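`COc1cccc(-c2cc[c:1]([N:4]=[N+:7]=[N-:5])[n:8]c2)c1`

A: The azide group sits on C1 of a six-membered ring that holds one nitrogen, and that ring nitrogen N8 stands directly next to C1: `COc1cccc(-c2cc[c:1]([N:4]=[N+:7]=[N-:5])[n:8]c2)c1>>COc1cccc(-c2cc[c:1]3[n:4][n:7][n:5][n:8]3c2)c1`.

B: What else is attached around those two atoms?

A: N8 bears no substituent; its only neighbours are C1 and an unsubstituted ring carbon. The other ring neighbour of C1 is an unsubstituted carbon as well. The methoxyphenyl group stands on the ring carbon para to C1, with its methoxy group meta to the link between the two rings.

B: And the azide itself, atom by atom?

A: N4 is joined to C1. N7 is the central nitrogen, with the formal plus charge, and N5 is the terminal nitrogen, with the formal minus charge.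

B: How far apart are N5 and N8 along the chain?

A: Counting from N5 through N7, N4 and C1 to N8 gives four bonds, so a fifth bond between the two ends closes a ring of five atoms.

B: Is that what the product shows?

A: Yes. N8-N5 forms, and the product carries a tetrazole ring that shares C1 and N8 with the six-membered ring. N8 now has three neighbours: C1, N5 and the ring carbon. The drawn product has no formal charges.

B: Does any atom leave, and what happens to the aryl link?

A: No atom leaves, and both structures have the same formula. The methoxyphenyl group stays on the same ring carbon, and its bonds are the same on both sides of the arrow.

B: How high is the barrier to this closure?

A: No structure was relaxed in a solvent: each number there rests on single points at the gas-phase geometries and is set against the gas phase; energies are electronic, at B3LYP-D3(BJ)/def2-SVP, the barrier counted from the minimum at the reactant end of the path; 0.5 kcal/mol or less counts as about the same.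

B: For the closure onto N8, the calculation gives a barrier of 20.5 kcal/mol in the gas phase.

A: In the conductor-like model acetonitrile lowers the barrier by 1.3 kcal/mol and toluene lowers it by 0.7 kcal/mol.

B: In SMD acetonitrile lowers the barrier by 2.1 kcal/mol and toluene lowers it by 1.4 kcal/mol.

A: For acetonitrile SMD leaves the barrier 0.8 kcal/mol below the conductor-like model's, the larger of the two gaps between the models.

B: The charges are IAO charges.

A: The labelled atoms are C1 and N8 of the six-membered ring and the three azide nitrogens N4, N7 and N5; N8-N5 forms, C1-N4 gains double-bond character, N4-N7 loses double-bond character, and the bond order of N7-N5 changes.

B: Signs aside, the labelled atoms bear 0.37 e less charge at the transition state than at the reactant end of the path. Of every 100 steps computed alike whose labelled atoms bear over 0.10 e less charge, signs aside, at the transition state, acetonitrile in the conductor-like model lowers the barrier in 31, leaves it about the same in 36 and raises it in 33: this step is one of the 31 with the lower barrier; in SMD acetonitrile lowers this step's barrier.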